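`c1ccc(C[C:8]2=[CH:6][CH2:4][S:7][CH:5]=[CH:1]2)cc1`

A benzyl group on C8 is the one substituent on the ring of the reactant in `c1ccc(C[C:8]2=[CH:6][CH2:4][S:7][CH:5]=[CH:1]2)cc1>>c1ccc(C/[C:8](=[CH:1]/[CH:5]=[S:7])[CH:6]=[CH2:4])cc1`. The step drawn here, read from left to right, is a six-electron ring opening of a 2H-thiopyran, in which the bond from sulfur to the saturated ring carbon breaks, to an open-chain thiocarbonyl compound with a cis middle double bond. The sulfur of the reactant, S7, is bonded to C4 and to C5 and bears nothing else. C4 is a methylene carbon between S7 and C6, with two hydrogens. C6 bears one hydrogen and is drawn double to C8, which bears no hydrogen and is bonded to the benzyl methylene carbon. C8 is also bonded to C1, which has one hydrogen and is drawn double to C5, and C5 likewise bears one hydrogen. The product is an open chain that runs from S7 through C5, C1, C8 and C6 to C4. S7 is a terminal thiocarbonyl sulfur on C5, and C4 is the terminal methylene carbon of a vinyl group on C8. S7-C4 breaks, and it is the one connection lost. No pair of atoms bonded in the product is unbonded in the reactant. S7-C5 rises to a double bond. C4-C6 rises to a double bond. C8-C1 rises to a double bond. C6-C8 drops to a single bond. C1-C5 drops to a single bond. Each reaction energy is taken between the reactant and the product, each at its lowest located minimum; the geometries come from B3LYP-D3(BJ)/def2-SVP and stay the same at both levels; the energies are electronic, in the gas phase. From B3LYP/def2-SVP to B3LYP-D3(BJ)/def2-SVP this step's reaction energy goes from 12.4 kcal/mol to 14.0 kcal/mol; that is a shift of +1.6 kcal/mol. For this class (290 counted steps), the same change of level shifts the reaction energy by +2.7 kcal/mol in the median, by +1.4 kcal/mol to +4.0 kcal/mol in eight of ten; this step is among those counted and lies inside that span. Given a further step of the class, its reaction energy at B3LYP/def2-SVP plus 2.7 kcal/mol stands for the one at B3LYP-D3(BJ)/def2-SVP; 1.3 kcal/mol is the margin (how far that span reaches from its median); what the margin covers is the shift's spread among the counted steps, not the error of either level. For this step the rule yields 12.4 kcal/mol plus 2.7 kcal/mol, that is 15.1 kcal/mol, against 14.0 kcal/mol at B3LYP-D3(BJ)/def2-SVP; the difference, 1.1 kcal/mol, is inside the margin.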